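You asked: when this nitrone meets cyclopropene, which bonds change, and how high is the barrier for the exo and the endo way of meeting?

Start with the drawings, before any energy. One molecule is `C/[N+:2]([O-:5])=[CH:6]/C1CC1`. Its reacting atoms are C6, N2 and O5. C6 carries a hydrogen and a cyclopropyl group, and a double bond joins it to N2. N2 carries a methyl group and O5, with a formal positive charge on N2 and a formal negative charge on O5. The other molecule is `C1[CH:8]=[CH:3]1`, a three-membered ring. Its reacting atoms C3 and C8 share the double bond, each carries one hydrogen, and the third ring atom is a methylene group bonded to both.

Now look at what has to happen in the overall reaction, `C/[N+:2]([O-:5])=[CH:6]/C1CC1.C1[CH:8]=[CH:3]1>>C[N:2]1[O:5][C@H:3]2C[C@H:8]2[C@H:6]1C1CC1`. C6-C8 forms and O5-C3 forms. C6-N2 drops to a single bond, and C8-C3 drops to a single bond. The product has a five-membered ring of N2, O5, C3, C8 and C6. The three-membered ring of cyclopropene stays in the product, fused to that new ring, and the cyclopropyl group stays on C6.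

Here comes the fork. Both paths involve the same bonds and go by different names: the exo path leads to `CN1O[C@H]2C[C@H]2[C@H]1C1CC1`, and the endo path leads to `CN1O[C@@H]2C[C@@H]2[C@H]1C1CC1`.

What would one expect from the drawings? The forecaster reasoned that the endo approach would bring the methylene of cyclopropene close to the methyl group on N2 and the cyclopropyl group on C6, but was mistaken about the cyclopropyl group: in this nitrone it is trans to the methyl, and the endo approach turns the methylene away from it. The forecaster argued that cyclopropene would offer no stabilising contact from its back side in that arrangement. From the same mistaken picture, it reasoned that the exo approach would turn that methylene toward open space, though that approach puts it on the side of the cyclopropyl group. The forecaster expected that the exo path would have the lower barrier.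

Energies are given in electronic energy at ωB97M-V/def2-TZVP//B3LYP-D3(BJ)/def2-SVP in the gas phase, unless something else is named, and a barrier is counted from the separated molecules. The blind forecast that the exo path would have the lower barrier does not hold: the barrier in electronic energy above the separated molecules at ωB97M-V/def2-TZVP//B3LYP-D3(BJ)/def2-SVP in the gas phase on the exo path, 8.3 kcal/mol, and that on the endo path, 8.3 kcal/mol, are about the same.

Now walk each path to its transition state. The optimised geometries show lengths of 2.34 Å for C6-C8 and 2.18 Å for O5-C3 at the exo transition state and lengths of 2.26 Å for C6-C8 and 2.18 Å for O5-C3 at the endo transition state. Bond orders are Wiberg bond orders in the IAO basis, at B3LYP-D3(BJ)/def2-SVP. With that measure, the two forming bonds can be compared within each path. At the exo transition state, C6-C8 and O5-C3 are about equally far along, and at the endo transition state, C6-C8 and O5-C3 are about equally far along. Placed along the reaction coordinate, the transition state is early in both paths.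

Returning to the energies, the barrier in electronic energy above the separated molecules at ωB97M-V/def2-TZVP//B3LYP-D3(BJ)/def2-SVP in the gas phase of the endo path and that of the exo path lie 0.0 kcal/mol apart, which counts as about the same. The exo path and the endo path lie too close to name a winner.

Where do the two structures differ? C6-C8 at the endo transition state, 2.26 Å, is shorter than that bond at the exo transition state, 2.34 Å. For the remaining measures, the two paths are about the same in the O5-C3 distance, the share of its change in bond order that C6-C8 has made and the share of its change in bond order that O5-C3 has made, all at the transition state.

Now go on to the two products. In the calculation, the reaction energy in electronic energy between the separate, relaxed molecules of the two sides at ωB97M-V/def2-TZVP//B3LYP-D3(BJ)/def2-SVP in the gas phase on the endo path, -55.2 kcal/mol, is higher than that on the exo path, -57.6 kcal/mol.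

A second pair of barriers comes with the geometries themselves: the barrier in electronic energy above the separated molecules at B3LYP-D3(BJ)/def2-SVP in the gas phase on the exo path, 3.4 kcal/mol, and that on the endo path, 3.7 kcal/mol, are about the same.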